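`Clc1ccc(cc1C(F)(F)F)NC(Nc1ccc(-c2ccc(OC[CH:6]=[CH2:8])[c:5]c2C#N)cc1)=O`

How high is the barrier for the aryl radical centre at C5 to bond to the terminal carbon of its own allyl group? The step as drawn is `Clc1ccc(cc1C(F)(F)F)NC(Nc1ccc(-c2ccc(OC[CH:6]=[CH2:8])[c:5]c2C#N)cc1)=O>>C(#N)c1c(ccc2OC[CH:6][CH2:8][c:5]21)-c1ccc(NC(=O)Nc2ccc(c(c2)C(F)(F)F)Cl)cc1`. What happens here is a closure of a six-membered ring by an aryl radical at an allyl group.

Start with what the structures show. In the reactant, C5 carries the unpaired electron and stands between the ring carbon bearing the oxygen and the ring carbon bearing the cyano group. The oxygen links the ring to a methylene carbon, which is bonded to C6, and C6 is double-bonded to the terminal carbon C8. One bond has to form: C8-C5. C8-C6 becomes a single bond, and in the product the unpaired electron stands on C6. Nothing has to break outright.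

Two things have to be known about the transition state. How far apart are C8 and C5 there? And how much has the double bond stretched? The computed structure has C8-C5 measuring 2.33 Å at the saddle point, along with C8-C6 measuring 1.35 Å in the transition structure. What are these distances to be compared with? The double bond of the drawn reactant comes with C8-C6 of length 1.32 Å at the reactant end of the path. The ring-closed structure has C8-C6 measuring 1.48 Å at the product end, beside C8-C5 measuring 1.51 Å in the path's last minimum.

A word on the energies: counting starts at the reactant-side minimum, in gas-phase electronic energy. The energies and structures were produced by the neural network potential OrbMol v2.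

Now the opening question. For this ring closure, the calculation shows a 4.1 kcal/mol barrier. And where does the step land? The answer is a reaction energy of -40.7 kcal/mol, between the two end minima. The path was traced from one starting conformer. The potential imitates ωB97M-V in def2-TZVPD.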